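`CO[C@H:4]1[CH:3]=[C:8](Br)[C:5]1=O>>CO/[CH:4]=[CH:3]/[C:8](Br)=[C:5]=O`

`CO[C@H:4]1[CH:3]=[C:8](C(=O)N(C)C)[C:5]1=O>>CO/[CH:4]=[CH:3]/[C:8](C(=O)N(C)C)=[C:5]=O`

The two reactions shown share their class: either one, taken from left to right as drawn, is an electrocyclic ring opening of a cyclobutenone to a vinylketene.

In both the bromo member and the dimethylcarbamoyl member, the same four carbons carry the change: C3, C4, C5 and C8. On the left-hand side of each reaction these atoms form a four-membered ring, closed by the C5-C4 bond. C4 is a stereocentre bearing a methoxy group and a hydrogen, C5 is a ketone carbonyl carbon, and C3 and C8 are joined by the ring's double bond. On the right-hand side stands an open chain: the methoxy group sits at one end on C4, and the other end is the ketene unit of C8, C5 and the carbonyl oxygen. The C5-C4 bond is gone, and with it the ring and the stereocentre at C4. The C3-C4 bond rises to a double bond, C5-C8 rises to a double bond, and C8-C3 drops to a single bond. The one changed group is the substituent on C8: a bromine atom in the bromo member, and a dimethylcarbamoyl group, attached through its carbonyl carbon, in the dimethylcarbamoyl member. On both sides it stands on C8, an atom whose bonds change, and C8 is bonded to C5, one end of the broken bond.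

Either member's reaction energy is a difference between the reactant and the product, each at its lowest located minimum: right-hand side less left-hand side; the four reaction energies are electronic energies, computed at B3LYP-D3(BJ)/def2-SVP; a difference of 1.0 kcal/mol or less is too close to call; above that, the lower reaction energy is the more negative or less positive one; in the solvent model no structure is relaxed again: reactants and products stand as optimised in the gas phase.

In the gas phase the bromo member shows a reaction energy of -3.9 kcal/mol, the dimethylcarbamoyl member one of -8.3 kcal/mol; the difference comes to 4.4 kcal/mol, and the lower value belongs to the dimethylcarbamoyl member.

The bromo member has a reaction energy of -3.2 kcal/mol in a conductor-like polarizable continuum model of toluene, the dimethylcarbamoyl member one of -8.0 kcal/mol; the two differ by 4.8 kcal/mol, with the dimethylcarbamoyl member the lower.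

Run the dimethylcarbamoyl member's reaction forwards and the bromo member's backwards, on paper: the energy of that exchange is the dimethylcarbamoyl member's reaction energy less the bromo member's.

From the gas phase to the conductor-like model of toluene, +0.7 kcal/mol is the shift of the bromo member's reaction energy and +0.3 kcal/mol that of the dimethylcarbamoyl member's: the difference goes from -4.4 kcal/mol to -4.8 kcal/mol, a change of 0.4 kcal/mol.

The count for this class covers 275 pairs built from 256 reactions: the median shift of a reaction energy is 1.0 kcal/mol in size, the median change of a difference 0.3 kcal/mol; eight in ten differences change by 0.5 kcal/mol or less; a lower member can be named in the gas phase in 198 pairs: in the conductor-like model of toluene the same member is lower in 188, the other in none, and the call is too close in 10; this pair was itself counted.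

Looking ahead to the next pair of this class, the difference in the gas phase is kept as the estimate in the conductor-like model of toluene, with 0.5 kcal/mol either way covering eight cases out of ten; the ranking is kept in 188 of 198 ranked pairs; one reaction energy alone shifts by 1.0 kcal/mol in the median, at least double the 0.3 kcal/mol of a difference; the counts compare one setting with the other and give no verdict on the continuum model.

This pair's own difference changes by 0.4 kcal/mol between the two settings, within the rule's 0.5 kcal/mol; the ranking is the same both times: the dimethylcarbamoyl member lies lower in the gas phase and in the conductor-like model of toluene.

How often such an estimate holds was counted on some computed cases of the class; for further cases it may hold less often.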